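What sits on the reacting atoms as drawn? The reaction as drawn is `C1CC([CH:2]=[O+:7][BH3-:5])C1>>C1CC([CH2:2][O:7][BH2:5])C1`.

The step drawn here, read from left to right, is a hydride shift from boron to carbon in the Lewis adduct of a borane and a carbonyl compound.

The reactant is the adduct of borane with cyclobutanecarbaldehyde. C2 carries one hydrogen and a ring carbon, and it is double-bonded to O7, which has a positive formal charge. B5, bonded to O7, has a negative formal charge and three hydrogens, H5 among them. The aldehyde part holds a cyclobutane ring of four carbons.

Which bonds change? H5 passes from B5 to C2: B5-H5 breaks and H5-C2 forms. C2-O7 drops to a single bond.

What is the product? It is an alkoxyborane. C2 is a methylene carbon between the ring carbon and O7, B5 bears two hydrogens, and neither O7 nor B5 has a formal charge.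

Each barrier stands above the reactant at its lowest located minimum; every barrier here is an electronic energy at B3LYP-D3(BJ)/def2-SVP; nothing was optimised in a solvent model: the gas-phase geometries are kept, and the energy in such a model is computed on them as they are.

The barrier of this step is 16.3 kcal/mol in the gas phase, 19.2 kcal/mol in a conductor-like polarizable continuum model of acetonitrile: a change of +2.9 kcal/mol.

Across the 257 steps counted in this class, the barrier shifts by a median of +2.8 kcal/mol, in eight of ten steps by +2.0 kcal/mol to +3.4 kcal/mol; this step belongs to those counted and lies within that span.

With a further step of the class in view, the estimate of the barrier in the conductor-like model of acetonitrile is the value in the gas phase plus 2.8 kcal/mol, in most cases within 0.8 kcal/mol, the farthest that the span runs from its median; the margin takes up the spread of the shift: how near a continuum model comes to a real solvent is another matter.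

Carried out on this step, the rule gives 16.3 kcal/mol plus 2.8 kcal/mol, that is 19.1 kcal/mol, beside 19.2 kcal/mol computed in the conductor-like model of acetonitrile; the two lie 0.1 kcal/mol apart, inside the margin; had nothing been added, 2.9 kcal/mol would lie between the two.

How often such an estimate holds was counted on some computed cases of the class; for further cases it may hold less often.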